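Which groups sit on the reacting atoms of `C[C:2](=O)[C@@:9]1(C)[CH:6]=[CH:8][C:4](c2ccccc2F)=[CH:7]1>>C[C:2](=O)[C@H:7]1[C:9](C)=[CH:6][CH:8]=[C:4]1c1ccccc1F`? C9 carries two groups: a methyl group and the acetyl group, attached through its carbonyl carbon C2. Its other two bonds run to its ring neighbours, C6 and C7. C7 bears one hydrogen and is bonded to C4, which bears the phenyl ring with fluorine at its ortho position. C6 and C8 bear one hydrogen each.

What does the skeleton look like? The ring of the reactant has five carbons and two double bonds. One double bond joins C6 and C8, the other joins C4 and C7, and a single bond between C8 and C4 links them. C9 has four single bonds and stands between the two ends of this unit.

What separates the two sides of the reaction? In the product the acetyl group stands on C7, and C9 no longer carries it. So C2-C9 breaks and C2-C7 forms, while C2 keeps its oxygen and its methyl group. C7 keeps its hydrogen as well.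

What happens to the double bonds? C7 has four single bonds in the product, so C7-C4 drops to a single bond. C9 now has only three neighbours, and C9-C6 rises to a double bond. C8-C6 drops to a single bond and C4-C8 rises to a double bond. The product is again a ring of five carbons with two double bonds, now running from C9 to C6 and from C8 to C4.

Where do the substituents end up? The methyl group remains on C9, which is now a double-bond carbon. The fluorophenyl group remains on C4, whose double bond now runs to C8. The stereocentre of the reactant is C9; that of the product is C7, which carries the hydrogen, the acetyl group, C4 and C9.

How high is the barrier to this shift of the acetyl group?

Each number in a solvent rests on single points at the gas-phase geometries, in electronic energy at B3LYP-D3(BJ)/def2-SVP, and is set against the gas phase; the barrier is counted from the minimum at the reactant end of the path; up to 0.5 kcal/mol counts as about the same. For the passage of the acetyl group from C9 to C7, the calculation finds a barrier of 17.5 kcal/mol in the gas phase.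

With the conductor-like model, acetonitrile raises the barrier by 0.8 kcal/mol; toluene raises it by 0.5 kcal/mol: the second counts as about the same as in the gas phase. With SMD, acetonitrile raises the barrier by 0.7 kcal/mol; toluene raises it by 0.3 kcal/mol: the second counts as about the same as in the gas phase. The conductor-like model and SMD lie within 0.5 kcal/mol of each other in the barrier, for each solvent.

The charges are IAO charges. The labelled atoms are the acetyl carbon C2 and the ring carbons C4, C6, C7, C8 and C9, and at them C2-C7 forms, C2-C9 breaks, C9-C6 and C4-C8 rise to double bonds, and C7-C4 and C8-C6 drop to single bonds. At the transition state the labelled atoms bear about as much charge, signs aside, as at the reactant end of the path. Take 100 steps computed alike whose labelled atoms bear about as much charge, signs aside, at the transition state: acetonitrile in the conductor-like model lowers the barrier in 46 of them, leaves it about the same in 36 and raises it in 18; this step is among the 18 with the higher barrier; in SMD acetonitrile raises this step's barrier.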